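Notes on this one, for later. Bonds to make and break in `C[C:7](/[CH:2]=[C:5](/c1ccc([N+](=O)[O-])cc1)[CH:4]=[CH2:3])=[C:1]=O>>C[C:7]1=[CH:2][C:5](c2ccc([N+](=O)[O-])cc2)=[CH:4][CH2:3][C:1]1=O`: C1-C3 forms, and nothing breaks outright. There is one new bond, and every other change on the list is a change of bond order along the same chain of carbons.

So read the chain. From one end it runs C1, C7, C2, C5, C4, C3: six carbons in a row, with double bonds drawn at C1-C7, C2-C5 and C4-C3. C1 is the central carbon of the ketene and keeps its double bond to oxygen. C7 bears the methyl group, C5 bears the para-nitrophenyl group, and C3 is the methylene end of the vinyl group. Across C2-C5 the aryl group stands trans to C7, so C4 is on the same side as C7, and this is the arrangement in which the two ends of the chain can meet.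

Now let them meet. C1-C3 closes the chain into a six-membered ring. C1-C7 drops to a single bond, C2-C5 drops to a single bond, and C4-C3 drops to a single bond. C7-C2 rises to a double bond, and C5-C4 rises to a double bond. Count the electrons in pairs: three double bonds along the chain become two double bonds in the ring plus the new single bond. No hydrogen moves: C3 keeps its two hydrogens and becomes the ring methylene between C4 and C1, while the carbon-oxygen double bond turns from part of a ketene into a ring ketone. The product as drawn is `CC1=CC(c2ccc([N+](=O)[O-])cc2)=CCC1=O`, a cyclohexadienone with the methyl group next to the carbonyl carbon.

What does this ring closure cost?

No structure was relaxed in a solvent: each number there rests on single points at the gas-phase geometries and is set against the gas phase; energies are electronic, at B3LYP-D3(BJ)/def2-SVP, the barrier counted from the minimum at the reactant end of the path; 0.5 kcal/mol or less counts as about the same.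

In the calculation the ring closure has a barrier of 6.4 kcal/mol in the gas phase.

In acetonitrile the conductor-like model lowers the barrier by 0.6 kcal/mol and SMD lowers it by 0.8 kcal/mol.

In toluene the conductor-like model lowers the barrier by 0.3 kcal/mol and SMD lowers it by 0.5 kcal/mol: both count as about the same as in the gas phase.

Acetonitrile and toluene leave the barrier about where the other does, 0.3 kcal/mol apart, both in the conductor-like model.

By charge is meant the IAO charge.

The labelled atoms are the six carbons of the ring as drawn in the product, C1, C7, C2, C5, C4 and C3, and the bonds that change at them are C1-C3, C7-C2, C5-C4, C1-C7, C2-C5 and C4-C3.

The labelled atoms bear about as much charge, whatever its sign, at the transition state as at the reactant end of the path.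

Of every 100 steps computed alike whose labelled atoms bear about as much charge, signs aside, at the transition state, acetonitrile in the conductor-like model lowers the barrier in 46, leaves it about the same in 36 and raises it in 18: this step is one of the 46 with the lower barrier; in SMD acetonitrile lowers this step's barrier.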